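Notes to self on the carbamoyl shift in `C[C:4]1(C)N/[C:2]1=[N:7]/[C:6](N)=O`, going to `CC(C)(NC#N)C(N)=O`.

On seeing the structures, the forecaster thought of an acyl migration coupled to a ring opening. What can be read off the drawing: the reactant has a three-membered ring made of C4, C2 and the ring nitrogen. C4 carries two methyl groups. C2 is double-bonded outside the ring to N7, and N7 carries the carbamoyl carbon C6. In the product the ring nitrogen is still on C4 and now holds a cyano group built from C2 and N7, while C6 is attached to C4. Going by the drawn structures, C4-C2 breaks, C6-N7 breaks and C4-C6 forms, all within one step. The four reacting atoms C4, C2, N7 and C6 make up a ring of four atoms at the transition state.

Now the reasoning toward the guesses. The forecaster reasoned that opening the small ring and making a nitrile triple bond should pull the reaction toward the product. It thought that the two methyl groups and the neighbouring nitrogen would support positive character on C4 while the ring bond gives way. The forecaster argued that C6 is electrophilic, so that C4 would need to pick up nucleophilic character through the breaking bond. In the forecaster's view this tension, with the poor orbital alignment of a four-centre shift, should keep the barrier from being small in spite of the pull. For the geometry, the forecaster pictured the ring bond C4-C2 as clearly stretched at the saddle point, and it expected the new C4-C6 contact to be still long there. The forecaster judged that the ring opening would run in front of the acyl transfer. Weighing that against the pull toward the product, the forecaster concluded that the saddle point should be called central.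

On to the calculation, geometry before energy. The optimised saddle point has a single imaginary frequency of 851i cm-1, and the path runs in one stage. Start with the ring bond: the reactant minimum has a C4-C2 distance of 1.46 Å at the reactant end of the path, and at the top the structure shows a C4-C2 distance of 1.88 Å at the transition state. On this bond, the forecast of 2.05 Å for C4-C2 is 0.17 Å longer than the calculated value. The bond from carbon to carbon comes next: the saddle point has a C4-C6 distance of 2.21 Å, against a C4-C6 distance of 1.55 Å at the product end of the path. The blind forecast of 2.25 Å for C4-C6 at the transition state is 0.04 Å longer than the calculated value and counts as a hit. The third bond goes from a C6-N7 distance of 1.43 Å at the reactant end of the path to a C6-N7 distance of 1.85 Å at the transition state.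

How far has each bond come? A convention is needed here: bond orders are Wiberg bond orders in the IAO basis and charges are IAO charges, at B3LYP-D3(BJ)/def2-SVP. In the calculation, C4-C2 has made 70% of its change in bond order at the transition state, and C6-N7 has made 60% of its change in bond order. For the new bond, C4-C6 has made 33% of its change in bond order. Two statements on the relative advance are available: C4-C2 is further along than C4-C6 at the transition state, and at the transition state, C4-C6 is less advanced than C6-N7. The bond inside the future cyano group appears as C2-N7 with a bond order of 2.09 at the transition state. Averaging over the set, the three forming and breaking bonds have made 54% of their change in bond order on average. Regarding where the saddle point lies along the path, the blind forecast that the transition state would be central holds: the saddle point is central.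

Charges, for later reference, each atom at both places. The migration terminus is C4 with a charge of 0.12 e at the reactant end of the path and then C4 with a charge of 0.01 e at the transition state. The carbamoyl carbon is C6 with a charge of 0.50 e at the reactant end of the path and then C6 with a charge of 0.51 e at the transition state.

Last, the energies. Convention: unless something else is named, an energy here is an electronic energy at ωB97M-V/def2-TZVP on geometries from B3LYP-D3(BJ)/def2-SVP in the gas phase, and a barrier is counted from the minimum at the reactant end of the path. Between the two minima the calculation finds a reaction energy in electronic energy between the minima at the two ends of the path at ωB97M-V/def2-TZVP//B3LYP-D3(BJ)/def2-SVP in the gas phase that comes to -19.5 kcal/mol. For the height of the saddle point I checked the other two functionals too. One of them yields a barrier in electronic energy above the minimum at the reactant end of the path at B3LYP-D3(BJ)/def2-SVP in the gas phase that comes to 80.6 kcal/mol. Another yields a barrier in electronic energy above the minimum at the reactant end of the path at M06-2X/def2-TZVP//B3LYP-D3(BJ)/def2-SVP in the gas phase that comes to 80.0 kcal/mol. The reference value is a barrier in electronic energy above the minimum at the reactant end of the path at ωB97M-V/def2-TZVP//B3LYP-D3(BJ)/def2-SVP in the gas phase that comes to 80.5 kcal/mol. For the height, the blind forecast of 36.0 kcal/mol for the barrier in electronic energy above the minimum at the reactant end of the path at ωB97M-V/def2-TZVP//B3LYP-D3(BJ)/def2-SVP in the gas phase lies 44.5 kcal/mol under the calculated value.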